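`C/[CH:4]=[CH:9]/[C:6](F)=[CH:7]\[CH3:2]`

Notes on a small fluorinated chain. Fluorine sits on C6, which is bonded to C7 and C9. A methyl group sits on C4, and C2 is itself the carbon of a methyl group on C7, carrying H2. Nothing else branches off the chain. Drawn with labels: `C/[CH:4]=[CH:9]/[C:6](F)=[CH:7]\[CH3:2]>>C[CH2:4]/[CH:9]=[C:6](/F)[CH:7]=[CH2:2]`. The step drawn here, read from left to right, is a [1,5]-sigmatropic hydrogen shift.

Reading the two sides, H2-C2 breaks and H2-C4 forms. In the drawing, C2-C7 rises to a double bond, C6-C9 rises to a double bond, C7-C6 drops to a single bond and C9-C4 drops to a single bond. The fluorine stays on C6, C4 ends up in an ethyl group on C9, and C2 becomes a methylene end.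

The saddle point and the minima on both sides were optimised at B3LYP-D3(BJ)/def2-SVP; B3LYP/def2-SVP and PBE0-D3(BJ)/def2-TZVP are single points on those geometries. Things to keep from this step: how high is the barrier at each of these levels, how far does it differ from one level to the next, and what does the dispersion term do to it? The level is B3LYP-D3(BJ)/def2-SVP in the gas phase, the energies are given in electronic energy and a barrier is counted from the reactant at its lowest located minimum, unless something else is named.

Shifts come first. In the calculation, at B3LYP-D3(BJ)/def2-SVP, in electronic energy, the D3(BJ) dispersion term lowers the barrier, counted from the reactant at its lowest located minimum, by 1.6 kcal/mol. For the other single point, the calculation has it that from B3LYP-D3(BJ)/def2-SVP to PBE0-D3(BJ)/def2-TZVP//B3LYP-D3(BJ)/def2-SVP the barrier, counted from the reactant at its lowest located minimum, falls by 1.1 kcal/mol; both barriers are in electronic energy in the gas phase.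

Now the barriers themselves. For the passage of H2 from C2 to C4, on the geometries optimised at B3LYP-D3(BJ)/def2-SVP, the saddle point's and those of the minima on both sides, the barrier in electronic energy above the reactant at its lowest located minimum in the gas phase comes to 39.1 kcal/mol at B3LYP-D3(BJ)/def2-SVP, 40.7 kcal/mol at B3LYP/def2-SVP and 38.0 kcal/mol at PBE0-D3(BJ)/def2-TZVP.

One question remains: what is the energy change from one end of the step to the other? The calculation has a reaction energy of 3.9 kcal/mol at B3LYP-D3(BJ)/def2-SVP in the gas phase, in electronic energy, between the reactant and the product, each at its lowest located minimum. Alongside it stands a reaction energy of 4.2 kcal/mol at B3LYP/def2-SVP//B3LYP-D3(BJ)/def2-SVP in the gas phase, in electronic energy, between the reactant and the product, each at its lowest located minimum. The third entry is a reaction energy of 3.8 kcal/mol at PBE0-D3(BJ)/def2-TZVP//B3LYP-D3(BJ)/def2-SVP in the gas phase, in electronic energy, between the reactant and the product, each at its lowest located minimum.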